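Notes to self, the step in question: `COC(OC)[C@@H]1C[C@:2]2(C)[N:9]=[CH:6][C@H:5]1[N:1]=[N:4]2>>COC(OC)[C@@H]1C[C:2](C)=[N:9][CH:6]=[CH:5]1.[N:1]#[N:4]`.

First off, the forecaster pictured a concerted cycloreversion, with C2-N4 and N1-C5 going at once and the nitrogen pair leaving as dinitrogen.

The step drawn here, read from left to right, is a retro-Diels-Alder loss of dinitrogen from the bicyclic adduct of an azine and an alkene.

Reading the drawing: C2 is a bridgehead carbon that bears a methyl group and is bonded to N4 and N9. C5 is the other bridgehead, bonded to N1, to C6 and to the ring carbon that holds the dimethoxymethyl group. A methylene group links C2 to that same carbon. N1 and N4 are joined by a double bond, and so are N9 and C6. On the product side C2-N9 rises to a double bond, C5-C6 rises to a double bond, N1-N4 rises to a triple bond and C6-N9 drops to a single bond.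

The forecaster reasoned that the two breaking bonds were unequal. Loosening C2-N4 should put partial radical or cationic character on a tertiary centre, which would also gain conjugation with N9 as it flattened. The p orbital developing on C5 should overlap with C6, and that help was expected to be weaker. So the forecaster expected C2-N4 to be clearly the longer of the two at the transition state. Both should be stretched past their starting values, and neither should be severed, since the departing dinitrogen would still be bound to the forming diene through its pi system.

For the height, the forecaster judged that the bicyclic frame and the conjugation gained in the azadiene would pull the barrier down. Breaking two carbon-nitrogen sigma bonds at once should keep it well clear of a trivial value. Bond stretching should end up roughly midway, and the forecaster concluded that the transition state would be central.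

Time for the calculation. The level is PBE0-D3(BJ)/def2-TZVP//B3LYP-D3(BJ)/def2-SVP in the gas phase and the energies are given in electronic energy, unless something else is named; a barrier is counted from the minimum at the reactant end of the path.

Height of the saddle first: on the geometries optimised at B3LYP-D3(BJ)/def2-SVP, the saddle point's and those of the minima on both sides, the barrier in electronic energy above the minimum at the reactant end of the path in the gas phase comes to 7.0 kcal/mol at B3LYP-D3(BJ)/def2-SVP, 9.3 kcal/mol at M06-2X/6-311+G(d,p), 10.7 kcal/mol at ωB97X-D/6-311+G(d,p), 10.5 kcal/mol at ωB97X-D/def2-TZVP and 9.6 kcal/mol at PBE0-D3(BJ)/def2-TZVP. The blind forecast of 30.0 kcal/mol for the barrier in electronic energy above the minimum at the reactant end of the path at PBE0-D3(BJ)/def2-TZVP//B3LYP-D3(BJ)/def2-SVP in the gas phase was 20.4 kcal/mol too high.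

The other end of the path comes with a reaction energy in electronic energy between the minima at the two ends of the path at PBE0-D3(BJ)/def2-TZVP//B3LYP-D3(BJ)/def2-SVP in the gas phase that comes to -29.3 kcal/mol.

A check on the medium: going from the gas phase to the SMD (solvation model based on density) continuum model of acetonitrile at B3LYP-D3(BJ)/def2-SVP, in electronic energy, raises the barrier, counted from the reactant at its lowest located minimum, by 2.1 kcal/mol. The second medium tried: going from the gas phase to the SMD (solvation model based on density) continuum model of toluene at B3LYP-D3(BJ)/def2-SVP, in electronic energy, moves the barrier, counted from the reactant at its lowest located minimum, by 1.0 kcal/mol, which counts as about the same.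

Back to the bonds. The path starts from a C2-N4 distance of 1.52 Å at the reactant end of the path and an N1-C5 distance of 1.51 Å. The saddle point carries a single imaginary frequency of 494i cm-1, and its optimised structure has a C2-N4 distance of 1.82 Å at the transition state. The forecast of 2.15 Å for C2-N4 was 0.33 Å too long. For the second breaking bond the same structure has an N1-C5 distance of 1.83 Å. The forecast of 2.00 Å for N1-C5 was 0.17 Å too long. Looking at the motion itself, of the stretching of the two breaking bonds in the imaginary mode, C2-N4 makes up 47%.

Next, how far everything has moved, with the convention noted once: bond orders are Wiberg bond orders in the IAO basis and charges are IAO charges, at B3LYP-D3(BJ)/def2-SVP. The saddle point has C2-N4 with a bond order of 0.56 at the transition state and N1-C5 with a bond order of 0.58. Next to them stand N4-N1 with a bond order of 2.33, C2-N9 with a bond order of 1.25 and C5-C6 with a bond order of 1.24. Then comes C6-N9 with a bond order of 1.58. Along the path C2-N4 and N1-C5 change together, and the structure has a synchronicity of 1.00 at the transition state. The two breaking bonds have made 38% of their change in bond order on average at the transition state. The blind forecast that the transition state would be central does not hold: this is an early transition state.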